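`CCOC(=O)[C:7]#[N+:6][O-:5].Fc1ccc([CH:3]=[O:1])cc1`

Five atoms make up the ring at the saddle point in which the bonds change: C7, N6, O5, C3 and O1. They come from two molecules, and the reaction as drawn is `CCOC(=O)[C:7]#[N+:6][O-:5].Fc1ccc([CH:3]=[O:1])cc1>>CCOC(=O)[C:7]1=[N:6][O:5][C@@H:3](c2ccc(F)cc2)[O:1]1`.

The step drawn here, read from left to right, is a 1,3-dipolar cycloaddition of a nitrile oxide to a carbonyl group.

What can be read off the structures before any energy is asked for? C7 carries the ester group and is joined to N6, and N6 is joined to O5. C3 carries the fluorinated benzene ring and is doubly bonded to O1. Two bonds form, C7-O1 and O5-C3. O1-C3 drops to a single bond, and C7-N6, drawn triple, drops to a double bond.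

A sceptic asks next where the structures themselves come from. The saddle point and the minima on both sides were optimised at B3LYP-D3(BJ)/def2-SVP. The other two levels, B3LYP/def2-SVP and ωB97X-D/def2-TZVP, are single points on those geometries. Three questions are open. What does the dispersion term do to the barrier? What does a change of both functional and basis set do to it? And what is the barrier at each level?

Unless something else is named, an energy here is an electronic energy at B3LYP-D3(BJ)/def2-SVP in the gas phase and a barrier is counted from the separated molecules.

Take the dispersion term to begin with. At B3LYP-D3(BJ)/def2-SVP, in electronic energy, the D3(BJ) dispersion term lowers the barrier, counted from the separated molecules, by 6.4 kcal/mol.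

Now the change of functional and basis set. In electronic energy in the gas phase, the change from B3LYP-D3(BJ)/def2-SVP to ωB97X-D/def2-TZVP//B3LYP-D3(BJ)/def2-SVP raises the barrier, counted from the separated molecules, by 6.7 kcal/mol.

Those are shifts, and a shift needs the barriers beside it. At the geometry's own level, the calculation gives a 10.9 kcal/mol barrier in electronic energy above the separated molecules at B3LYP-D3(BJ)/def2-SVP in the gas phase. The second figure is a 17.3 kcal/mol barrier in electronic energy above the separated molecules at B3LYP/def2-SVP//B3LYP-D3(BJ)/def2-SVP in the gas phase. The third figure is a 17.6 kcal/mol barrier in electronic energy above the separated molecules at ωB97X-D/def2-TZVP//B3LYP-D3(BJ)/def2-SVP in the gas phase.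

What remains to be asked concerns the product, `CCOC(=O)C1=NO[C@@H](c2ccc(F)cc2)O1`, set against the two starting molecules. The account of it opens with a reaction energy of -26.1 kcal/mol in electronic energy between the separate, relaxed molecules of the two sides at B3LYP-D3(BJ)/def2-SVP in the gas phase. Next comes a reaction energy of -21.3 kcal/mol in electronic energy between the separate, relaxed molecules of the two sides at B3LYP/def2-SVP//B3LYP-D3(BJ)/def2-SVP in the gas phase. The remaining figure is a reaction energy of -29.5 kcal/mol in electronic energy between the separate, relaxed molecules of the two sides at ωB97X-D/def2-TZVP//B3LYP-D3(BJ)/def2-SVP in the gas phase.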